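Which bonds have to be made and broken in `CC(=O)OC[C@@:3]1(c2ccccc2)[CH2:6][C:4](=O)[O:7]1>>CC(=O)OC[C:3](c1ccccc1)=[O:7].O=[C:4]=[CH2:6]`, and what does each labelled atom bear once the step is over?

The step drawn here, read from left to right, is a [2+2] cycloreversion of a beta-lactone to a ketene and a carbonyl compound.

C6-C3 breaks, and O7-C4 breaks. C6-C4 rises to a double bond, and C3-O7 rises to a double bond. The reactant, `CC(=O)OC[C@@:3]1(c2ccccc2)[CH2:6][C:4](=O)[O:7]1`, is a single molecule built around a four-membered ring of three carbons and one oxygen. Going round the ring, C3 is bonded to C6, C6 to C4, C4 to O7, and O7 back to C3. Besides its two ring bonds, C3 bears a phenyl group and an acetoxymethyl group, and it is the one stereocentre of the molecule, drawn with a defined configuration. C6 is a methylene group: its two hydrogens are its only substituents. C4 is a carbonyl carbon with a doubly bonded oxygen outside the ring, so the ring holds an ester link that runs from C4 through O7 to C3. The acetoxymethyl group is a further ester group, joined to C3 through its methylene carbon, and none of its bonds changes in this step.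

The step gives two molecules. The new double bond C3-O7 makes the ketone `CC(=O)OC[C:3](=[O:7])c1ccccc1`, in which C3 is a carbonyl carbon bearing the phenyl and acetoxymethyl groups and is a stereocentre no longer. The new double bond C6-C4 makes ketene, `[CH2:6]=[C:4]=O`, in which C4 keeps its outer oxygen and C6 keeps its two hydrogens.

B3LYP-D3(BJ)/def2-SVP, gas phase, for energies, geometries and harmonic frequencies alike; in this class one molecule passes through the saddle point, and both barriers count from the reactant at its lowest located minimum. The energy that vibrations keep at absolute zero, the zero-point energy, differs between starting point and saddle point: that difference is added. The barrier goes from 47.3 kcal/mol in electronic energy to 44.8 kcal/mol with zero-point energy: by -2.5 kcal/mol. In the 166 reactions counted for this class the median correction is -3.0 kcal/mol, four in five from -3.5 kcal/mol to -2.6 kcal/mol. For a further reaction of the class: its electronic barrier less 3.0 kcal/mol, margin 0.5 kcal/mol: enough in at least four of five counted reactions. 47.3 kcal/mol less 3.0 kcal/mol leaves 44.3 kcal/mol; computed: 44.8 kcal/mol; the gap, 0.5 kcal/mol, lies inside the margin. This step's electronic barrier is better taken from ωB97M-V/def2-TZVP, which on the same geometries gives 55.2 kcal/mol.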